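I look at what is drawn. One molecule is `[CH:8]#[N+:5][CH2-:2]`. It is a chain of three heavy atoms. C8 carries one hydrogen and sits on a triple bond to N5. N5 bears a formal positive charge. C2 is a methylene end with a formal negative charge. That much I can commit to.

The other molecule is `C[C:4]1=[CH:9]C(=O)OC1=O`. It is a five-membered ring with one oxygen, flanked by two carbonyl carbons. The remaining two ring atoms are C4 and C9, joined by a double bond. C4 carries a methyl group. C9 carries one hydrogen. Each of them has a carbonyl group next to it. The one difference between these two carbons is the methyl group on C4 against the hydrogen on C9.

Which ends can meet which? C2 and C8 are the two ends of the chain. C4 and C9 are the two ends of the double bond. Two pairings exist, and I write them both down. Path 2 joins C8 to C9 and C2 to C4: `[CH:8]#[N+:5][CH2-:2].C[C:4]1=[CH:9]C(=O)OC1=O>>C[C@:4]12C(=O)OC(=O)[C@H:9]1[CH:8]=[N:5][CH2:2]2`. Its product is `C[C@@:4]12[CH2:2][N:5]=[CH:8][C@@H:9]1C(=O)OC2=O`. Path 1 joins C8 to C4 and C2 to C9: `[CH:8]#[N+:5][CH2-:2].C[C:4]1=[CH:9]C(=O)OC1=O>>C[C@@:4]12C(=O)OC(=O)[C@@H:9]1[CH2:2][N:5]=[CH:8]2`. Its product is `C[C@:4]12[CH:8]=[N:5][CH2:2][C@H:9]1C(=O)OC2=O`. Each path makes two new bonds. Each product has a second five-membered ring, holding the nitrogen, fused to the first. On both paths C4-C9 drops to a single bond and N5-C8 drops to a double bond. C4 ends with four carbon neighbours on either path.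

From the structures alone, which pairing should have the lower barrier? The forecaster reasoned that C2 is the nucleophilic end of the chain and that C8 is the less reactive end, which is probably mistaken, as the nucleophilic end of this nitrile ylide is usually taken to be C8. It thought that the barrier would depend mainly on the site C2 finds on the alkene. The forecaster argued that the methyl group pushes electron density toward C4 and that C9 would be the more electrophilic carbon, an argument that is probably mistaken, as the methyl group shifts the π density toward the far carbon, C9. It reasoned that C4 would also be the worse site for C2 because of the methyl group. The forecaster thought that path 2 would send C2 against the methylated carbon. The forecaster expected that path 1 would have the lower barrier, with C2 on C9 and C8 on C4.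

Before any energy I fix how to read one: unless the sentence names something else, read every energy as electronic energy at ωB97M-V/def2-TZVP on geometries from B3LYP-D3(BJ)/def2-SVP in the gas phase and every barrier as measured from the separated molecules. On the barriers themselves, the blind forecast that path 1 would have the lower barrier does not hold: the barrier in electronic energy above the separated molecules at ωB97M-V/def2-TZVP//B3LYP-D3(BJ)/def2-SVP in the gas phase on path 2, -0.6 kcal/mol, and that on path 1, -1.3 kcal/mol, are about the same.

How wide is the gap between the two? The barrier in electronic energy above the separated molecules at ωB97M-V/def2-TZVP//B3LYP-D3(BJ)/def2-SVP in the gas phase of path 1 and that of path 2 lie 0.7 kcal/mol apart, which counts as about the same. Where does that leave the fork? Path 1 and path 2 lie too close to name a winner.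

I go to the saddle points next, bond by bond. I need a convention for that: the charges are IAO charges and the bond orders are of Wiberg's kind, in the IAO basis, at B3LYP-D3(BJ)/def2-SVP.

I take the path that joins C8 to C9 and C2 to C4. C8-C9 has made 23% of its change in bond order at the transition state of path 2, and C2-C4 has made 19% of its change in bond order. C8-C9 and C2-C4 are about equally far along at the transition state of path 2.

Now the path that joins C8 to C4 and C2 to C9. C8-C4 has made 24% of its change in bond order at the transition state of path 1, and C2-C9 has made 20% of its change in bond order. C8-C4 and C2-C9 are about equally far along at the transition state of path 1.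

How far along do the two saddle points stand? The transition state is early in both paths.

I turn to the charges at these saddle points. The two paths are about the same in the charge on C8 and the charge on C2, all at the transition state. That leaves the two alkene carbons, and I set them down path by path. I read a charge of -0.20 e on C9 at the transition state of path 2 and a charge of -0.07 e on C4. Then comes a charge of -0.02 e on C4 at the transition state of path 1, with a charge of -0.26 e on C9.

Now the products, each with its second ring closed. The reaction energy in electronic energy between the separate, relaxed molecules of the two sides at ωB97M-V/def2-TZVP//B3LYP-D3(BJ)/def2-SVP in the gas phase on path 2, -73.0 kcal/mol, and that on path 1, -73.4 kcal/mol, are about the same.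

One last pair of barriers remains. The barrier in electronic energy above the separated molecules at B3LYP-D3(BJ)/def2-SVP in the gas phase on path 2, -3.6 kcal/mol, and that on path 1, -4.2 kcal/mol, are about the same.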